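We put `CC(C)[C@@H](C)N[c:7]1c2nccnc2n[c:4]([F:1])[c:8]1-[c:2]1[c:3](F)cc(F)c[c:6]1[F:5]` on the board and call it molecule A. We start at the branched alkyl end and step through the amine nitrogen onto C7, which sits in a six-membered pyridine ring fused to a pyrazine ring. The ring nitrogen of that pyridine stands beside C4. The next atom along from C7 is C8, and from C8 a single bond runs to C2 of a separate benzene ring, which carries a further fluorine on the carbon opposite C2.

Beside it we draw `CC(C)c1o[n:17][c:9](-[c:12]2[c:14]([Cl:10])ccc[c:15]2[Cl:11])[c:16]1[CH2:13]Oc1ccc(-c2ccc3oc(C(=O)O)cc3c2)cc1`, molecule B. We start this walk at the far end, at the benzofuran acid, and pass through a benzene ring and an ether oxygen to the carbon holding H13. That carbon hangs from C16 of a five-membered isoxazole ring, whose other substituent, an isopropyl group, sits next to the ring oxygen. From the oxygen we reach N17, then C9, and from C9 a single bond runs to C12 of a benzene ring.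

The step, each time, is a rotation about the bond between two aromatic rings, by way of the flat form. Each axis carbon has its ring neighbours, and those neighbours are the atoms that meet as the rings turn past each other. Both axes start from a benzene ring. The partner differs: C2-C8 joins two six-membered rings, whereas C9-C12 joins a six-membered ring to a five-membered ring.

Which atoms face each other on the way through?

Around C2-C8 of molecule A, C3 bears a fluorine, C6 bears a fluorine, C4 bears a fluorine and C7 bears a nitrogen substituent. In the flat form of molecule A C6 lines up with C4, and C3 with C7. Of the four atoms beside the axis of molecule B, C14 bears a chlorine, C15 bears a chlorine, C16 bears a methylene carbon and N17 is bare. In the flat form of molecule B C16 lines up with C15, and N17 with C14.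

Before we write any energy, we fix the terms on the board. One saddle point was located for each; other ways were not computed. The medium is the gas phase, the energy electronic, the zero the starting minimum. In place of DFT stands OrbMol v2, a neural network potential whose teacher was ωB97M-V/def2-TZVPD; each barrier comes from one starting conformer only.

We take the drawings in order. 0.0 kcal/mol parts the two ends of molecule A, which count as level. On the board we now write a 27.9 kcal/mol barrier for molecule A. The twist of one ring against the other of molecule A is about 65° in the first minimum, 5° at the transition state and about 65° in the second minimum. F5···F1 of molecule A at 2.33 Å is the closest contact on its side at the transition state.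

Turning to the second drawing, we write down a saddle point 22.3 kcal/mol above the start for molecule B. Start and end of molecule B differ by 0.0 kcal/mol and count as level. The angle between the two ring planes of molecule B reads 2° at the transition state, against about 75° in the first minimum and about 75° in the second minimum. The torsion C16-C9-C12-C14 of molecule B measures 180° at the transition state. C9-C12 of molecule B is 1.48 Å in the first minimum, 1.51 Å at the transition state and 1.48 Å in the second minimum. The angle C9-C12-C15 of molecule B goes from 122° in the first minimum to 125° at the transition state and to 121° in the second minimum. H13···Cl11 of molecule B closes to 2.43 Å at the transition state. N17···Cl10 of molecule B at 2.71 Å is the closest contact on its side at the transition state.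

Now we set the two columns side by side: which barrier stands higher?

Molecule A has the higher barrier, 5.6 kcal/mol above that of molecule B. These are different molecules, so a gap between them need not come from the axis or ring alone.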